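What sits at the reacting atoms can be read off the drawing: `[CH:7]#[N+:1][CH2-:8].COc1cccc([C:4]#[C:5]C)c1>>COc1cccc([C:4]2=[C:5](C)[CH2:8][N:1]=[CH:7]2)c1`.

The step drawn here, read from left to right, is a 1,3-dipolar cycloaddition of a nitrile ylide to an alkyne.

Which groups stand at the four reacting carbons? In the ylide, C7 carries one hydrogen and C8 carries two, and N1 stands between them, bonded to both. In the alkyne, C4 carries the aryl ring, whose methoxy group stands meta to the alkyne, and C5 carries a methyl group.

Where do the formal charges stand? N1 is drawn with a positive charge and C8 with a negative one, and the product is drawn with no charges.

Which bonds are new? Two bonds form, C7-C4 and C8-C5.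

What becomes of the triple bonds? C4-C5, a triple bond in the alkyne, is a double bond in the product. The carbon-nitrogen triple bond of the ylide becomes a double bond between N1 and C7.

How large is the new ring? The product holds a ring of five atoms: C4, C5, C8, N1 and C7.

Every structure stays as optimised in the gas phase; a solvent model changes the energy alone; barriers are heights above the separated molecules; barriers are told in electronic energy, at B3LYP-D3(BJ)/def2-SVP.

For this step a barrier of 10.0 kcal/mol in the gas phase stands beside one of 11.0 kcal/mol in a conductor-like polarizable continuum model of toluene, a shift of +1.0 kcal/mol with the change of medium.

Among the steps counted for the class, 305 in all, the barrier shifts by a median of +1.0 kcal/mol, in eight of ten steps by +0.6 kcal/mol to +1.4 kcal/mol; this step, itself counted, lies within that span.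

Turning to a further step of this class, add 1.0 kcal/mol to its barrier in the gas phase to estimate the one in the conductor-like model of toluene; the margin on that is 0.4 kcal/mol, the farthest that the span runs from its median; the margin is on the shift alone, not on how true the continuum model is.

Put to this step, the rule gives 10.0 kcal/mol plus 1.0 kcal/mol, or 11.0 kcal/mol: to the tenth the barrier computed in the conductor-like model of toluene; with nothing added the gap would be 1.0 kcal/mol.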